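`C[B:6](C)[CH2:3]/[CH:5]=[CH:2]/C(F)(F)F`

Bond B6-C2 has to be made and bond B6-C3 has to be broken in `C[B:6](C)[CH2:3]/[CH:5]=[CH:2]/C(F)(F)F>>C[B:6](C)[C@H:2](C(F)(F)F)[CH:5]=[CH2:3]`. The step drawn here, read from left to right, is a 1,3-borotropic shift of an allylboron compound. The molecule on the left is an open-chain borane with no ring and no stereocentre. Its boron, B6, carries two methyl groups and the methylene carbon C3. C3 is singly bonded to C5, and C5 is double-bonded to C2, with the double bond drawn trans. C5 and C2 each bear one hydrogen, and C2 also bears the trifluoromethyl group. The molecule on the right is an isomer of it, again an open-chain borane with no ring. Here B6 is bonded to C2, which has four different groups around it: B6, a hydrogen, the trifluoromethyl group and C5. C2 is a stereocentre, and the product is drawn as one enantiomer. C3-C5 rises to a double bond and C5-C2 drops to a single bond. C3 is now a terminal methylene carbon with two hydrogens and no bond to boron, and C5 is a vinyl carbon with one hydrogen. By reaction energy is meant the difference between the reactant and the product, each at its lowest located minimum; the two levels differ in how the energy is computed, not in the structures: the geometries are those of B3LYP-D3(BJ)/def2-SVP; the comparison is of electronic energies in the gas phase. The reaction energy of this step is 1.1 kcal/mol at B3LYP/def2-SVP, -0.8 kcal/mol at B3LYP-D3(BJ)/def2-SVP, a shift of -1.9 kcal/mol; so the reaction energy changes sign with the level. Among the 211 steps counted for this class, the same change of level shifts the reaction energy by -1.9 kcal/mol in the median, by -2.9 kcal/mol to -0.8 kcal/mol in eight of ten; among those counted, this step lies inside that span. As to a further step of the class, take 1.9 kcal/mol off the value at B3LYP/def2-SVP, and the result estimates that step's reaction energy at B3LYP-D3(BJ)/def2-SVP, with a margin of 1.1 kcal/mol, that span's farthest reach from its median; what the margin covers is the shift's spread among the counted steps, not the error of either level. On this step 1.1 kcal/mol less 1.9 kcal/mol gives -0.8 kcal/mol, which is the value computed at B3LYP-D3(BJ)/def2-SVP to the tenth.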